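Look at the step as drawn: `N(c1c(C(=O)c2ccccc2)c(N(C(=O)C)C[CH:9]=[CH2:6])[c:7]c(c1)C(O)=O)Cc1ccccc1>>c1cc(C(=O)c2c3[c:7](c(C(=O)O)cc2NCc2ccccc2)[CH2:6][CH:9]CN3C(C)=O)ccc1`. What sits around the reacting atoms? You find the unpaired electron on C7, a carbon of the benzene ring. One neighbour of C7 is the ring carbon bearing the nitrogen, and the other is the ring carbon bearing the carboxylic acid group. That nitrogen carries an acetyl group and the allyl group, whose terminal methylene carbon is C6 and whose inner alkene carbon is C9. Next to the nitrogen-bearing ring carbon you see the benzoyl group, and beside that the benzylamino group.

Which bonds must change? C6-C7 forms. C6-C9 falls to a single bond. Nothing drawn breaks, and in the product you find the unpaired electron on C9. As drawn, the step is an attack of an aryl radical on an allyl group that closes a six-membered ring.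

Now put your questions. How far apart are C6 and C7 in the transition structure? What has happened to the alkene bond there? And how large is the barrier?

Take the geometry now. The forming bond comes out with a C6-C7 length of 2.34 Å in the transition structure, beside C6-C9 of length 1.35 Å in the transition state. Compare the two neighbouring pictures: the calculation shows a C6-C9 distance of 1.32 Å at the path's start and C6-C9 at 1.49 Å at the product end. The new bond comes to C6-C7 at 1.51 Å at the product end of the path.

What about the energies? For these, counting starts at the minimum on the reactant side, in gas-phase electronic energy. The coordinates and energies rest on OrbMol v2, which is a neural network potential. This step has a 2.9 kcal/mol barrier. And where does it finish? The calculation assigns it a reaction energy of -40.1 kcal/mol, between the path's two minima. A single starting conformer stands behind the barrier. The potential stands in for ωB97M-V in def2-TZVPD.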